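In `C1[O:7][C@H:9]2C[C@@H:1]12>>C1[O+:7]=[C-:9]C[CH2:1]1`, C1-H9 has to be made, C9-H9 and C1-C9 have to be broken: how far, and which way, is the barrier of such a step corrected, and what margin do I keep on a further step of the kind?

The class of this step gathers steps that start from one molecule, drawn from two public data sets and recomputed at one level, in each of which, as here, a carbon-hydrogen bond forms, a carbon-carbon bond breaks, a carbon-hydrogen bond breaks and a carbon-oxygen single bond becomes a double bond. Of a structure only the changing bonds, and which of them have an atom in common, decide on membership; 10 non-hydrogen atoms is the largest member's size.

Take the reactant, `C1[O:7][C@H:9]2C[C@@H:1]12`, atom by atom. Its five non-hydrogen atoms make up two rings with C1 and C9 in common: a three-membered ring of C1, C9 and one methylene carbon, and a four-membered ring of C1, C9, O7 and the other methylene carbon. C9 bears O7, H9, the methylene carbon of the three-membered ring and C1. C1 bears a hydrogen of its own, both methylene carbons and C9. O7 links C9 to the methylene carbon of the four-membered ring.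

H9 is bonded to C9 in the reactant and to C1 in the product. C1-H9 forms, C9-H9 breaks and C1-C9 breaks, and O7-C9 rises to a double bond. The product, `[C-:9]1=[O+:7]C[CH2:1]C1`, has one new five-membered ring, with a formal plus charge on O7 and a formal minus charge on C9. C9 now bears no hydrogen, and C1 bears two, the former H9 among them.

The two barriers are taken from the minimum at the reactant end of the path; one level serves throughout, B3LYP-D3(BJ)/def2-SVP in the gas phase, for geometries and harmonic frequencies too; in this class one molecule passes through the saddle point. At absolute zero the vibrations still hold energy, the zero-point energy; its change up to the saddle point corrects the electronic barrier. This step's barrier: 59.0 kcal/mol in electronic energy, 55.8 kcal/mol with zero-point energy; the correction is -3.2 kcal/mol. Over 199 counted steps of the class: a median correction of -4.3 kcal/mol, -5.3 kcal/mol to -3.2 kcal/mol for four in five; this step's correction lies at the upper end of that range. To estimate a further step of this class, take 4.3 kcal/mol off its electronic barrier and expect to be within 1.1 kcal/mol, as for at least four in five counted steps. Checked on this step itself: 54.7 kcal/mol from the rule, 55.8 kcal/mol from the calculation, a distance of 1.1 kcal/mol, inside the margin.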